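`[CH2:8]=[CH:7][CH:3]=[CH2:6].O=C[C:2](Br)=[CH2:1]`

Two new bonds have to be made: C8-C1 forms and C6-C2 forms. They join the ends of the diene `[CH2:8]=[CH:7][CH:3]=[CH2:6]` to the two alkene carbons of `[CH2:1]=[C:2](Br)C=O`, where C2 carries the bromine and the aldehyde group. Inside the diene, C8-C7 drops to a single bond and C3-C6 drops to a single bond, while C7-C3 rises to a double bond. In the other partner C1-C2 drops to a single bond. No bond is broken outright, and the product `O=C[C@@]1(Br)CC=CCC1` holds a six-membered carbon ring.

The reacting atoms form a ring of six atoms at the saddle point, which is exo, with the diene s-cis. How high does this one saddle point lie, and which number deserves the name of barrier?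

A convention comes before any answer: barriers are counted from the separated molecules; unless something else is named they are given in electronic energy, in the gas phase, at ωB97M-V/def2-TZVP//B3LYP-D3(BJ)/def2-SVP. For the bare climb the calculation finds a barrier in electronic energy above the separated molecules at ωB97M-V/def2-TZVP//B3LYP-D3(BJ)/def2-SVP in the gas phase that comes to 16.8 kcal/mol.

What does the vibrational ground level do to it? With that correction in place, going from electronic energy to electronic energy with zero-point energy at B3LYP-D3(BJ)/def2-SVP in the gas phase raises the barrier, counted from the separated molecules, by 2.0 kcal/mol.

What does the thermal content bring? On this count, going from electronic energy to enthalpy at B3LYP-D3(BJ)/def2-SVP in the gas phase raises the barrier, counted from the separated molecules, by 1.2 kcal/mol.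

The free energy of activation is the difference in free energy between the saddle point and the starting molecules, and it is the quantity that enters the exponent of a rate expression. The same saddle point then shows a barrier in free energy (harmonic, 1 atm) above the separated molecules at ωB97M-V/def2-TZVP//B3LYP-D3(BJ)/def2-SVP in the gas phase that comes to 31.0 kcal/mol.

How are the softest vibrations to be handled? Treated the other way, they lead to a barrier in free energy (low modes after Grimme, 1 atm) above the separated molecules at ωB97M-V/def2-TZVP//B3LYP-D3(BJ)/def2-SVP in the gas phase that comes to 31.5 kcal/mol.

Which standard state is meant? With the harmonic treatment kept and the concentration changed, the computed value is a barrier in free energy (harmonic, 1 M) above the separated molecules at ωB97M-V/def2-TZVP//B3LYP-D3(BJ)/def2-SVP in the gas phase that comes to 29.1 kcal/mol.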